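The ring of atoms in which the bonds change has four members at the saddle point of this step: `CC(O)(O)[N:7]=[C:6]=O.C=[CH:8]C>>C=[C:8](C)[C:6](=O)[NH:7]C(C)(O)O`. The class of this step gathers steps that start from two molecules, drawn from a public data set and recomputed at one level, in each of which, as here, a carbon-carbon bond forms, a hydrogen-nitrogen bond forms, a carbon-hydrogen bond breaks and a carbon-nitrogen double bond becomes a single bond. The class takes in which changing bonds share an atom and leaves out all else in a structure; in size the members go up to 10 non-hydrogen atoms. At the saddle point that ring consists of C6, N7, H8 and C8. The first molecule, `CC(O)(O)[N:7]=[C:6]=O`, is an isocyanate. N7 is double-bonded to C6 and also has a single bond to a saturated carbon that carries a methyl group and two hydroxyl groups; C6 holds N7 and a doubly bonded oxygen. The second molecule, `C=[CH:8]C`, is propene. C8 is its central carbon, bonded to H8 and to a methyl group and joined by a double bond to a terminal methylene carbon. Neither molecule carries a formal charge as drawn, and neither N7 nor C6 holds a hydrogen. Two bonds form, and each links the isocyanate to propene: C6-C8 joins the two carbons, and N7-H8 joins the nitrogen to the hydrogen that C8 held. C8-H8 breaks, and N7-C6 drops to a single bond. The product, `C=[C:8](C)[C:6](=O)[NH:7]C(C)(O)O`, is an amide, in which C6 bears the oxygen, N7 and C8, N7 bears the former H8, C6 and the saturated carbon, and C8 bears C6, the methyl group and the methylene carbon. The two barriers are taken from the separated molecules; one level serves throughout, B3LYP-D3(BJ)/def2-SVP in the gas phase, for geometries and harmonic frequencies too; in this class two molecules meet at the saddle point. The energy that vibrations keep at absolute zero, the zero-point energy, differs between starting point and saddle point: that difference is added to the electronic barrier. The electronic barrier of this step, 54.9 kcal/mol, becomes 53.6 kcal/mol with zero-point energy: the correction amounts to -1.3 kcal/mol. In the 75 steps counted for this class the median correction is -1.8 kcal/mol, four in five from -2.5 kcal/mol to -0.5 kcal/mol; this step's correction lies inside that range. With 1.8 kcal/mol taken off, the electronic barrier met the barrier with zero-point energy within 1.3 kcal/mol in at least four of five counted steps; the same serves for a further step of the class. For this step the median correction gives 53.1 kcal/mol, the computed barrier 53.6 kcal/mol: a gap of 0.5 kcal/mol, inside the margin.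

How often such an estimate holds was counted on some computed cases of the class; for further cases it may hold less often.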